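`Cc1ccc([N:9]=[N+:5]=[N-:3])cc1.O=C1OC(=O)[CH:6]=[CH:8]1`

Let us start with the one thing we change: the aryl group on N9 of the azide. In one member that group is 4-methylphenyl, `Cc1ccc(N=[N+]=[N-])cc1`, and in the other it is 3-fluorophenyl, `[N-]=[N+]=Nc1cccc(F)c1`. The partner stays the same in both, the anhydride `O=C1C=CC(=O)O1`.

We write the whole reaction of the 4-methylphenyl member on the board: `Cc1ccc([N:9]=[N+:5]=[N-:3])cc1.O=C1OC(=O)[CH:6]=[CH:8]1>>Cc1ccc([N:9]2[N:5]=[N:3][C@H:6]3C(=O)OC(=O)[C@@H:8]23)cc1`. N9 is the nitrogen on the aromatic ring, N5 the middle nitrogen and N3 the terminal one. C6 and C8 are the two alkene carbons of the anhydride, and each of them is joined to a carbonyl carbon. Two bonds form, N9-C8 and N3-C6. C8-C6 drops to a single bond, N9-N5 drops to a single bond, and the product carries a new ring of five atoms.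

So the varied group stands directly on N9, an atom that gains a bond. Within that group, the methyl sits para to the ring carbon bearing N9, and the fluorine sits meta to it.

That leaves us with some open questions. What does this swap do to the barrier? Does it pull the two new bonds apart at the transition state? Does it touch the charges on the reacting atoms? Where does the step end?

We begin with the energies, and for those, the level is ωB97M-V/def2-TZVP//B3LYP-D3(BJ)/def2-SVP in the gas phase, the energies are given in electronic energy and a barrier is counted from the separated molecules, unless something else is named. In the calculation, from the 4-methylphenyl member to the 3-fluorophenyl member the barrier in electronic energy above the separated molecules at ωB97M-V/def2-TZVP//B3LYP-D3(BJ)/def2-SVP in the gas phase goes up by 1.2 kcal/mol, from 15.6 kcal/mol to 16.8 kcal/mol.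

Now we look inside each transition state, and we fix our terms: by bond order is meant the Wiberg bond order in the IAO basis, by charge the IAO charge, at B3LYP-D3(BJ)/def2-SVP. The varied group stands on N9. The bond to examine is therefore N9-C8, and we hold N3-C6 up against it. How do the two compare in the methyl-bearing azide's reaction? There, at the transition state of the 4-methylphenyl member, N3-C6 and N9-C8 are about equally far along. And with fluorine on the ring? Here, N3-C6 and N9-C8 are about equally far along at the transition state of the 3-fluorophenyl member.

Where does each saddle point lie along its path? We find that the transition state is central in both members.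

Next we set the reacting atoms of the two members side by side. The two members are about the same in the mean share of their change in bond order that the two forming bonds have made, the charge on N9, the charge on N3, the charge on C8, the charge on C6 and the synchronicity, all at the transition state.

Now for the far end of the step. The reaction energy in electronic energy between the separate, relaxed molecules of the two sides at ωB97M-V/def2-TZVP//B3LYP-D3(BJ)/def2-SVP in the gas phase for the 4-methylphenyl member, -24.4 kcal/mol, and that for the 3-fluorophenyl member, -24.2 kcal/mol, are about the same.

One more pair of barriers remains for the board. We write up a 9.8 kcal/mol barrier in electronic energy above the separated molecules at B3LYP-D3(BJ)/def2-SVP in the gas phase for the 4-methylphenyl member. Beside it goes a 10.8 kcal/mol barrier in electronic energy above the separated molecules at B3LYP-D3(BJ)/def2-SVP in the gas phase for the 3-fluorophenyl member.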